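Notes for later: one step, one boron atom, read from left to right. Start at the reactant end of the path, the left side of `C[B:1](C)[CH2:4]/[CH:5]=[CH:6]\c1ccncc1>>C[B:1](C)[C@@H:6](c1ccncc1)[CH:5]=[CH2:4]`. On that side B1 carries two methyl groups and one carbon chain. B1 is bonded to C4, a methylene carbon. C4 is joined to C5 by a single bond, and C5 is joined to C6 by a double bond. C6 carries a hydrogen and the pyridine ring, attached through the ring carbon across from the nitrogen. Now the right side. C6 carries B1, C5, the ring and a hydrogen, and it is a stereocentre as drawn. C4 is a methylene end, double-bonded to C5. B1 keeps its two methyl groups on both sides, and the ring stays as it is.

The step drawn here, read from left to right, is a 1,3-borotropic shift of an allylboron compound.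

Reading off the two drawings: B1-C6 forms and B1-C4 breaks. C4-C5 rises to a double bond, and C5-C6 drops to a single bond. So B1 changes ends on the three-carbon unit C4, C5, C6.

Two conventions for these notes. Energies are given in electronic energy at B3LYP-D3(BJ)/def2-SVP in the gas phase, unless something else is named, and a barrier is counted from the minimum at the reactant end of the path. Bond orders are Wiberg bond orders in the IAO basis.

The atoms to look at along the path are B1, C4 and C6. In the calculation, at 1% of the stretch of the path in which the bonds change the electronic energy at B3LYP-D3(BJ)/def2-SVP in the gas phase is 4.8 kcal/mol above the minimum at the reactant end of the path, with B1-C6 at 2.70 Å (bond order 0.12), B1-C4 at 1.60 Å (0.92). C5 stands between C4 and C6 in both drawings.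

Where on the stretch does the transition state lie? The transition state lies at 54% of the stretch of the path in which the bonds change. How high is that barrier? The climb comes out as a 15.8 kcal/mol barrier in electronic energy above the minimum at the reactant end of the path at B3LYP-D3(BJ)/def2-SVP in the gas phase. Beside it stands a 12.8 kcal/mol barrier in electronic energy above the minimum at the reactant end of the path at ωB97M-V/def2-TZVP//B3LYP-D3(BJ)/def2-SVP in the gas phase. How far has the change in bond order gone at the transition state? The two forming and breaking bonds have made 51% of their change in bond order at the transition state, on average: by that measure (under 40% early, over 60% late) it is central; where it lies on the way, in per cent of the stretch, is another measure. The path has a single stage.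

What do B1, C4 and C6 show on the product side of the transition state? At 74% of the stretch of the path in which the bonds change the electronic energy at B3LYP-D3(BJ)/def2-SVP in the gas phase is 13.0 kcal/mol above the minimum at the reactant end of the path, with B1-C6 at 1.67 Å (bond order 0.76), B1-C4 at 2.18 Å (0.31). At 74% of that stretch the path is not yet at its end: the energy there lies 8.8 kcal/mol above the minimum at the product end of the path. Across the whole step the calculation gives a reaction energy of 4.2 kcal/mol in electronic energy between the minima at the two ends of the path at B3LYP-D3(BJ)/def2-SVP in the gas phase.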